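How high is the barrier when the amide in each of these molecules turns about its carbon-nitrogen bond? Start with the drawing of compound P, `[C:3]([c:2]1ccc(-c2ccc(OCCCN3CC[C@H](O)C3)cc2)cc1)([N:6]([CH:5](C)C)[CH3:1])=[O:4]`, where C3 carries O4, the aromatic carbon C2 and N6, and N6 carries the methyl carbon C1 and C5, the central carbon of an isopropyl group. Further out, the aromatic ring at C2 belongs to a biphenyl unit, and an ether chain leads from it to a hydroxypyrrolidine. Now compound Q, `N1C[C@@H:9](C(N=C1NC(=O)N)=O)[N:12]([CH3:10])[C:11]([CH2:7][C@@H:13](N)C[C@@H]1CCNC1)=[O:8]`, where C11 carries O8, the methylene carbon C7 and N12, and N12 carries the methyl carbon C10 and the ring carbon C9. That ring is a dihydropyrimidinone bearing a urea group, while C7 leads to C13, which holds an amino group and a side chain ending in a pyrrolidine. Both energies and geometries are those of the neural network potential OrbMol v2. At the moving part the drawings are alike in this: each nitrogen holds a methyl group and a branched carbon, and each carbonyl carbon holds a third carbon. They differ in that third carbon, aromatic in compound P and a methylene in compound Q, and in the branched carbon, open-chain in compound P and part of a ring in compound Q. In each the step is a turn around the bond from carbon to nitrogen of a tertiary amide. Read each step against the carbonyl oxygen, noting which nitrogen substituent stands on its side. Take compound P first. At the start C5 of compound P stands on the side of O4, and at the end C1 does. C3-N6 of compound P moves from 1.36 Å through 1.44 Å at the saddle point to 1.37 Å. C5-N6 of compound P turns as well on the way, and a turn about C3-C2 of compound P comes with the motion. Counting starts at the starting minimum, in gas-phase electronic energy. The path includes a climb of 11.1 kcal/mol to the saddle point for compound P. One starting conformer of each molecule was followed. The end of compound P lies 3.5 kcal/mol above the start. OrbMol v2 was trained to match ωB97M-V in def2-TZVPD. Walk through compound Q the same way, with O8 as the marker. C9 and C10 of compound Q trade places: C9 is on the side of O8 at the start, C10 at the end. The torsion angle O8-C11-N12-C10 of compound Q moves from about 175° through 65° in the transition state to about 10°, and the dihedral angle O8-C11-N12-C9 of compound Q is about -5° at the start, -66° at the saddle point and about -175° at the end. At the transition state C9 and C10 of compound Q straddle the carbonyl plane and lean toward O8. At the transition state C11-N12 of compound Q comes to 1.44 Å; it is 1.36 Å at the start and 1.37 Å at the end. The total of the bond angles around N12 of compound Q goes from 360° at the start to about 340° at the transition state and to 360° at the end. At the start C11-O8 of compound Q is 1.22 Å, at the saddle point 1.21 Å, at the end 1.22 Å. C11-C7 of compound Q turns as well on the way, and the torsion angle N12-C11-C7-C13 of compound Q goes from about -170° at the start to -178° in the transition structure and to about -110° at the end. The energies give a barrier of 17.6 kcal/mol for compound Q and a barrier of 13.2 kcal/mol for the way back of compound Q. A single saddle point was computed for each molecule, and others may exist. The step of compound Q ends 4.4 kcal/mol above its start. Compound P passes over a barrier 6.5 kcal/mol lower than that of compound Q. Compound P carries its biphenyl ether tail, compound Q its urea-bearing ring and amino side chain. These molecules differ in more than the groups next to the axis.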